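The bonds to be made and broken go by the atom labels of this reaction: `COc1ccc([C:8]#[N+:5][N-:6]C)cc1.CO[C:2]#[CH:1]>>COc1ccc(-[c:8]2[n:5][n:6](C)[cH:1][c:2]2OC)cc1`. The first molecule is a chain of three atoms, C8, N5 and N6, with a formal plus charge on N5 and a formal minus charge on N6. C8 carries a phenyl ring with a methoxy group para to C8, and N6 carries a methyl group. The second molecule is methoxyacetylene, two carbons joined by a triple bond: C2 carries the methoxy group through its oxygen, and C1 carries a single hydrogen. C8-C2 forms as a new bond between the aryl-bearing carbon and the methoxy-bearing carbon, and N6-C1 forms as a new bond between the methyl-bearing nitrogen and the carbon with the hydrogen. No bond breaks outright; the triple bond between C8 and N5 and the triple bond between C2 and C1 each end as bonds of the new ring. The product holds one new five-membered ring with two neighbouring nitrogens, and the formal charges are gone. In that ring C8 bears the aryl group, C2 the methoxy group, C1 its hydrogen and N6 its methyl group, while N5 bears no group. 31 reactions that we have computed ourselves make up a card (the numbers of one class's reactions, counted together) of this reaction's class: each is, as drawn, a 1,3-dipolar cycloaddition of a nitrile imine to an alkyne; they all pair a nitrile imine with a terminal alkyne; of each the card counts the path that bonds the substituted carbon of the alkyne to the carbon end of the dipole. The setting: electronic energy, ωB97M-V/def2-TZVP//B3LYP-D3(BJ)/def2-SVP, the gas phase; a barrier is measured from the complex of the two partners. The card's median barrier is 12.0 kcal/mol, and eight of ten of its barriers lie between 9.3 kcal/mol and 14.0 kcal/mol. Tried on its own members, each left out in turn, the median of the others misses the calculated barrier by 1.7 kcal/mol on the mean; 65% of these estimates lie within two kcal/mol. Without this reaction in the count the card's median, its estimate, is 12.0 kcal/mol. Computed for this reaction itself, the barrier is 11.2 kcal/mol. Held against the range that eight in ten of the card's barriers fill, this barrier lies inside it. At 0.8 kcal/mol too high, the estimate's miss is smaller than the card's mean error of 1.7 kcal/mol. At the saddle point, eight of ten of the card's reactions show C8-C2 at 2.32 Å to 2.47 Å; estimate 2.38 Å, calculation 2.34 Å; eight of ten of the card's reactions show N6-C1 at 2.27 Å to 2.48 Å; estimate 2.39 Å, calculation 2.49 Å.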